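Let us begin with what the board shows us, reading the reactions as drawn. Here is the cyclopropyl member: `Cl[C:5]([CH:10]=[C:1]=[O:9])=[O:8].C1CC1[CH:4]=[O:6]>>Cl[C:5]1=[CH:10][C:1](=[O:9])[O:6][C@@H:4](C2CC2)[O:8]1`. On the left stands `[O:9]=[C:1]=[CH:10][C:5](=[O:8])Cl`, a ketene with an acid chloride group on its carbon end, and beside it the aldehyde `[O:6]=[CH:4]C1CC1`. C1 is the central ketene carbon, O8 is the acid chloride oxygen, and C4 and O6 make up the aldehyde carbonyl. Two bonds form, O8-C4 and C1-O6. The product is `O=C1C=C(Cl)O[C@H](C2CC2)O1`, and we count six atoms in its new ring.

The hydrogen member keeps the same ketene and takes `[CH2:4]=[O:6]` as its carbonyl. The one change sits on C4: a cyclopropyl ring there, or a hydrogen. C4 takes up a new bond, so the change stands right on a reacting atom.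

The forecaster pictured the ketene as strongly electron poor. The forecaster reasoned that the aldehyde oxygen would add to C1 first and that O8-C4 would form later. The forecaster expected C4 to carry positive character at that point. It reasoned that a cyclopropyl ring would stabilise that charge, and it thought that formaldehyde would offer no such donor. The forecaster expected the cyclopropyl member to have the lower barrier. The forecaster judged that the ring would donate only weakly, and it guessed a figure for the gap.

Energies are given in electronic energy at ωB97M-V/def2-TZVP//B3LYP-D3(BJ)/def2-SVP in the gas phase, unless something else is named, and a barrier is counted from the separated molecules. On the direction of the effect, the blind forecast that the cyclopropyl member would have the lower barrier holds: the barrier in electronic energy above the separated molecules at ωB97M-V/def2-TZVP//B3LYP-D3(BJ)/def2-SVP in the gas phase for the cyclopropyl member, 2.4 kcal/mol, is lower than that for the hydrogen member, 5.1 kcal/mol. The blind forecast of 2.0 kcal/mol for the gap by which the cyclopropyl member would lie below the other, both barriers taken in electronic energy above the separated molecules at ωB97M-V/def2-TZVP//B3LYP-D3(BJ)/def2-SVP in the gas phase, came out 0.7 kcal/mol too small, which counts as a hit. The barrier in electronic energy above the separated molecules at ωB97M-V/def2-TZVP//B3LYP-D3(BJ)/def2-SVP in the gas phase of the cyclopropyl member lies 2.7 kcal/mol below that of the hydrogen member. Beside that pair we can write a second one: the barrier in electronic energy above the separated molecules at B3LYP-D3(BJ)/def2-SVP in the gas phase for the hydrogen member, 0.4 kcal/mol, is higher than that for the cyclopropyl member, -1.4 kcal/mol.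

Now we turn to each transition state and set the two side by side. Bond orders are Wiberg bond orders in the IAO basis and charges are IAO charges, at B3LYP-D3(BJ)/def2-SVP. Our change stands on C4. We begin with the bond that C4 takes up. The share of its change in bond order that O8-C4 has made at the transition state of the cyclopropyl member, 14%, is smaller than that at the transition state of the hydrogen member, 20%. Then we look at the other new bond: the share of its change in bond order that C1-O6 has made at the transition state of the cyclopropyl member, 51%, is larger than that at the transition state of the hydrogen member, 30%. Inside the cyclopropyl member alone, at the transition state of the cyclopropyl member, O8-C4 is less advanced than C1-O6. For the position along the path, the transition state is early in both members. Where the step ends, we can write down too: the reaction energy in electronic energy between the separate, relaxed molecules of the two sides at ωB97M-V/def2-TZVP//B3LYP-D3(BJ)/def2-SVP in the gas phase for the hydrogen member, -25.1 kcal/mol, is lower than that for the cyclopropyl member, -20.0 kcal/mol.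

Now the charges, atom by atom, starting where the group sits. At C4, the charge on C4 at the transition state of the hydrogen member, 0.18 e, is more negative than that at the transition state of the cyclopropyl member, 0.30 e. Moving to the oxygen of the same carbonyl, the charge on O6 at the transition state of the cyclopropyl member, -0.30 e, is more positive than that at the transition state of the hydrogen member, -0.35 e. On the ketene side, the charge on C1 at the transition state of the hydrogen member, 0.49 e, and that at the transition state of the cyclopropyl member, 0.47 e, are about the same. That leaves the acid chloride oxygen, and the charge on O8 at the transition state of the hydrogen member, -0.39 e, is more positive than that at the transition state of the cyclopropyl member, -0.44 e. Does the charge on O8 go along with the barrier in this pair?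

In this pair the lower barrier in electronic energy above the separated molecules at ωB97M-V/def2-TZVP//B3LYP-D3(BJ)/def2-SVP in the gas phase goes with the more negative charge on O8 at the transition state.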